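In `C#[C:4][O:8][C:9](=O)[NH:6]N>>O=[C:9]=[O:8].C#[C:4][NH:6]N`, the bond N6-C4 has to be made and the bonds O8-C4 and N6-C9 have to be broken: how far does the barrier of such a step depend on the kind of calculation?

Sorted by what happens to the bonds, this step stands with steps that start from one molecule, from two public data sets, recomputed alike, in which likewise a carbon-nitrogen bond forms, a carbon-nitrogen bond breaks, a carbon-oxygen bond breaks and a carbon-oxygen single bond becomes a double bond. The class takes in which changing bonds share an atom and leaves out all else in a structure; in size the members go up to 10 non-hydrogen atoms.

Let us take the molecules one at a time, starting with the reactant, which is a single open chain. At one end stands a carbon-carbon triple bond with a hydrogen on its outer carbon. Its inner carbon is C4, and C4 carries O8. O8 links C4 to C9, the carbonyl carbon, which bears a double-bonded oxygen and N6 as well. N6 in turn carries one hydrogen and an amino group. The four atoms C4, O8, C9 and N6 are the reacting atoms, and at the saddle point they form a ring of four atoms. C9-O8 rises to a double bond in the same step, and C9 departs with O8 as carbon dioxide. The other product is ethynylhydrazine, with N6 now bound to C4 of the triple bond.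

Geometries from B3LYP-D3(BJ)/def2-SVP; on them electronic energies in the gas phase, barriers from the minimum at the reactant end of the path. -3.8 kcal/mol: by so much this step's barrier moves from M06-2X/def2-TZVP, 50.1 kcal/mol, to ωB97M-V/def2-TZVP, 46.3 kcal/mol. The 128 steps of its class computed alike show -2.5 kcal/mol in the median for that change, eight of ten between -3.8 kcal/mol and -1.5 kcal/mol: this step lies at the lower edge of that span. Take the barrier at M06-2X/def2-TZVP of a next step computed alike and add the median of its class; the barrier at ωB97M-V/def2-TZVP should lie within 1.3 kcal/mol of that: in the class itself that held for eight of ten or more of the steps. Taken as it is, this step's barrier at M06-2X/def2-TZVP misses the one at ωB97M-V/def2-TZVP by 3.8 kcal/mol; adding the median gives 47.6 kcal/mol and leaves 1.3 kcal/mol: within the allowance. This step is itself among the 128 steps counted.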